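Looking at `c1c2[n:9]cc(nc2c(N)cc1NC(=O)OC)-c1ccccc1.[CH3:4][Br:6]>>O(C(=O)Nc1cc2c(nc(-c3ccccc3)c[n+:9]2[CH3:4])c(N)c1)C.[Br-:6]`, the forecaster thought of charge before anything else, reasoning that two neutral partners must turn into a cation and an anion. The step is a displacement of halide from an alkyl halide by a pyridine-type ring nitrogen.

The substrate as drawn is two fused six-membered rings bearing a phenyl group, an amino group and a carbamate group, and N9 is one of its two ring nitrogens. One bond forms, N9-C4, and one breaks, C4-Br6. In the product N9 carries the methyl group and a formal positive charge, and bromide stands apart as the anion.

The forecaster pictured the lone pair of N9 attacking C4 from the back. It reasoned that the step must pay heavily for separating charge with nothing around to ease it. The forecaster judged N9 to be a weak nucleophile because the second ring nitrogen would pull electron density away. It thought the amino group and the carbamate nitrogen would partly offset this. The forecaster expected the large ring framework to help through its polarisability. It expected only mild hindrance from the ring hydrogens beside N9. It judged the phenyl group too remote to interfere. The forecaster reasoned that little entropy would be lost on reaching the transition state. It expected the free energy barrier to stay close to the electronic one.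

For the geometry, the forecaster expected C4-Br6 to stretch well past its normal length because the bromide would have to take up negative charge. It expected the forming N9-C4 bond to be fairly advanced at the transition state.

Now the calculation. The origin of both energies and geometries is OrbMol v2 (a neural network potential). Barriers count from the complex of the two partners, as gas-phase free energy (Grimme's treatment of low modes, at 298 K and 1 atm), unless noted. For this displacement the computation gives a 33.4 kcal/mol barrier. The blind guess of 26.0 kcal/mol for the barrier proved 7.4 kcal/mol too low. A single starting conformer underlies the barrier.

Next, the saddle point itself. GFN2-xTB provided the Wiberg bond orders and the charges. The structure there carries a bond order of 0.43 for N9-C4 in the transition state beside a bond order of 0.50 for C4-Br6. Across the two molecules, the substrate has given up charge at the transition state and the bromomethane has taken up charge at the saddle point.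

The carbon-bromine bond comes next. The reactant shows C4-Br6 measuring 1.94 Å at the start of the path, and the saddle point has C4-Br6 of length 2.48 Å at the transition state. The guess of 2.48 Å for C4-Br6 turned out right to the printed digit.

On the nitrogen side, the product shows N9-C4 of length 1.47 Å at the end of the path, and the optimised saddle point shows N9-C4 measuring 1.91 Å at the transition state. The guess of 1.98 Å for N9-C4 proved 0.07 Å too long. The potential aims to copy ωB97M-V/def2-TZVPD.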